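`N#C[C:3]1=[CH:7][CH:5]=[CH:8]C1.FC(F)(F)[CH:6]=[O:1]>>N#C[C@:3]12C[C@H:8]([CH:5]=[CH:7]1)[C@H:6](C(F)(F)F)[O:1]2`

`N#C[C:3]1=[CH:7][CH:5]=[CH:8]C1.C[CH:6]=[O:1]>>C[C@H:6]1[C@@H:8]2C[C@@:3](C#N)([CH:7]=[CH:5]2)[O:1]1`

The two reactions drawn here belong to one class: read from left to right, each is a hetero-Diels-Alder reaction of a diene with a heterodienophile.

The trifluoromethyl member and the methyl member share one diene: a ring of five carbons with double bonds between C3 and C7 and between C5 and C8, a methylene carbon linking C8 back to C3, and a cyano group on C3. The diene's two ends are C3 and C8. Both members also share the reacting part of the partner, an aldehyde with its carbon C6 double-bonded to its oxygen O1. Two bonds form: C8-C6 joins the aldehyde carbon to one diene end, and C3-O1 joins the aldehyde oxygen to the other. No bond breaks as drawn. C7-C3 drops to a single bond, C8-C5 drops to a single bond, and C6-O1 drops to a single bond, while C5-C7 rises to a double bond.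

One group is changed. The trifluoromethyl member uses trifluoroacetaldehyde, with a trifluoromethyl group on C6; the methyl member uses acetaldehyde, with a methyl group on C6. C6 gains a bond, which puts the changed group directly on a reacting atom.

Each product is a bridged bicyclic ether. A new six-membered ring runs through C3, C7, C5, C8, C6 and O1, and the methylene carbon spans C3 and C8. C3 carries the cyano group and O1.

For either member a barrier is the height above the separated molecules; no lower barrier is named where the two lie within 1.0 kcal/mol; electronic energy and the gas phase hold for every barrier here; each structure is the one optimised at B3LYP-D3(BJ)/def2-SVP, whatever the level of its energy.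

The trifluoromethyl member's barrier stands at 16.6 kcal/mol and the methyl member's at 26.3 kcal/mol at M06-2X/def2-TZVP; the gap is 9.7 kcal/mol, and the lower barrier is the trifluoromethyl member's.

At ωB97M-V/def2-TZVP the calculation gives 15.6 kcal/mol for the trifluoromethyl member and 25.2 kcal/mol for the methyl member: the trifluoromethyl member has the lower one, by 9.6 kcal/mol.

With the change of level the trifluoromethyl member's barrier moves by -1.0 kcal/mol and the methyl member's by -1.1 kcal/mol; the methyl member's barrier less the trifluoromethyl member's makes a gap of +9.7 kcal/mol before the change and of +9.6 kcal/mol after, a move of 0.1 kcal/mol.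

With 527 pairs of 530 reactions of this class counted, the same change of level moves a barrier by 0.5 kcal/mol in the median and a pair's gap by 0.2 kcal/mol, sizes without sign; eight of ten gaps move by 0.4 kcal/mol or less; where the gap is called at M06-2X/def2-TZVP, in 379 pairs, the order holds at ωB97M-V/def2-TZVP in 361, turns in none and is too close to call in 18; this pair is one of those counted.

With a further pair of the class in view, the estimate of the gap at ωB97M-V/def2-TZVP is the gap at M06-2X/def2-TZVP, to within 0.4 kcal/mol in eight cases of ten; the barriers themselves move at least twice as far: 0.5 kcal/mol in the median against 0.2 kcal/mol; how true either level is lies outside these numbers.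

This pair's gap moves by 0.1 kcal/mol, within the 0.4 kcal/mol that eight of ten keep; the pair's order holds: the trifluoromethyl member has the lower barrier at M06-2X/def2-TZVP and at ωB97M-V/def2-TZVP.

How often such an estimate holds was counted on some computed cases of the class; for further cases it may hold less often.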